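Start with the azide `O=S(=O)(c1ccccc1)[N:2]=[N+:1]=[N-:9]`. The phenylsulfonyl group sits directly on N2, an atom that gains a bond in this reaction. The alkene is `C/[CH:4]=[CH:8]\CC#N`, a double bond carrying a methyl on C4 and a cyanomethyl arm on C8. The whole reaction as drawn is `O=S(=O)(c1ccccc1)[N:2]=[N+:1]=[N-:9].C/[CH:4]=[CH:8]\CC#N>>C[C@@H:4]1[N:9]=[N:1][N:2](S(=O)(=O)c2ccccc2)[C@@H:8]1CC#N`. N2-C8 forms and N9-C4 forms, closing a ring of five atoms. The second reaction is `C[Si](C)(C)[N:2]=[N+:1]=[N-:9].C/[CH:4]=[CH:8]\CC#N>>C[Si](C)(C)[N:2]1[N:1]=[N:9][C@@H:4](C)[C@H:8]1CC#N`. There a trimethylsilyl group stands on N2 in place of the phenylsulfonyl group, and the alkene stays as it was.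

From these structures the forecaster reasoned that the phenylsulfonyl group would draw electrons strongly out of the azide. It expected the empty orbitals of that azide to lie low enough for the filled orbital of the alkene to feed into them. The forecaster judged the alkene to be close to an ordinary alkyl-substituted one. The trimethylsilyl group was thought to be a mild donor toward nitrogen that would leave the azide comparatively rich in electrons. The forecaster concluded that neither orbital pairing would then be well matched, and that the silyl azide would need more distortion to reach its transition state. The forecaster expected the phenylsulfonyl member to have the clearly lower barrier and it guessed how wide the gap would be.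

Unless the sentence names something else, read every energy as electronic energy at ωB97M-V/def2-TZVP on geometries from B3LYP-D3(BJ)/def2-SVP in the gas phase and every barrier as measured from the separated molecules. On the order of the two members, the blind forecast that the phenylsulfonyl member would have the lower barrier holds: the barrier in electronic energy above the separated molecules at ωB97M-V/def2-TZVP//B3LYP-D3(BJ)/def2-SVP in the gas phase for the trimethylsilyl member, 21.6 kcal/mol, is higher than that for the phenylsulfonyl member, 18.2 kcal/mol. The blind forecast of 5.0 kcal/mol for the gap by which the phenylsulfonyl member would lie below the other, both barriers taken in electronic energy above the separated molecules at ωB97M-V/def2-TZVP//B3LYP-D3(BJ)/def2-SVP in the gas phase, came out 1.6 kcal/mol too large, which counts as a hit. Read from one member to the other, the barrier in electronic energy above the separated molecules at ωB97M-V/def2-TZVP//B3LYP-D3(BJ)/def2-SVP in the gas phase of the phenylsulfonyl member lies 3.4 kcal/mol below that of the trimethylsilyl member.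

What do the two transition states look like? The charges are IAO charges and the bond orders are of Wiberg's kind, in the IAO basis, at B3LYP-D3(BJ)/def2-SVP. The changed group stands on N2. The bond to look at next is N2-C8. N2-C8 at the transition state of the trimethylsilyl member, 2.12 Å, is shorter than that bond at the transition state of the phenylsulfonyl member, 2.16 Å. On N2 itself, the charge on N2 at the transition state of the trimethylsilyl member, -0.44 e, is more positive than that at the transition state of the phenylsulfonyl member, -0.47 e. The carbon at the other end of that bond is C8, where the charge on C8 at the transition state of the phenylsulfonyl member, -0.07 e, is more positive than that at the transition state of the trimethylsilyl member, -0.11 e.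

The other new bond joins N9 to C4. N9-C4 at the transition state of the trimethylsilyl member, 2.05 Å, is shorter than that bond at the transition state of the phenylsulfonyl member, 2.12 Å. At C4, the charge on C4 at the transition state of the trimethylsilyl member, -0.12 e, and that at the transition state of the phenylsulfonyl member, -0.12 e, are about the same.

Within one transition state, the two forming bonds can be set against each other. N2-C8 at the transition state of the trimethylsilyl member, 2.12 Å, is longer than N9-C4, 2.05 Å, and the transition state of the trimethylsilyl member is central. N9-C4 at the transition state of the phenylsulfonyl member, 2.12 Å, is shorter than N2-C8, 2.16 Å, and the transition state of the phenylsulfonyl member is early.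

The step ends at the ring `C[C@@H]1N=NN(S(=O)(=O)c2ccccc2)[C@@H]1CC#N` and its counterpart `C[C@@H]1N=NN([Si](C)(C)C)[C@@H]1CC#N`. For the whole step, the reaction energy in electronic energy between the separate, relaxed molecules of the two sides at ωB97M-V/def2-TZVP//B3LYP-D3(BJ)/def2-SVP in the gas phase for the phenylsulfonyl member, -31.9 kcal/mol, is lower than that for the trimethylsilyl member, -26.2 kcal/mol.

One reacting atom remains, the azide end N9. The charge on N9 at the transition state of the phenylsulfonyl member, -0.13 e, is more positive than that at the transition state of the trimethylsilyl member, -0.20 e. Does the charge on N9 go along with the barrier in this pair? In this pair the lower barrier in electronic energy above the separated molecules at ωB97M-V/def2-TZVP//B3LYP-D3(BJ)/def2-SVP in the gas phase goes with the less negative charge on N9 at the transition state.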